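In the step `Fc1ccccc1[C@@H:3]([CH:5]=[CH2:7])[O:6][C:9]#[N:4]>>Fc1ccccc1/[CH:3]=[CH:5]\[CH2:7][N:4]=[C:9]=[O:6]`, which bonds change between which labelled atoms, and what margin belongs on the barrier of a further reaction of this class?

The bonds change in a ring of six atoms at the saddle point, running O6, C3, C5, C7, N4, C9 and back to O6. The step drawn here, read from left to right, is a [3,3]-sigmatropic rearrangement of an allylic cyanate or thiocyanate to an isocyanate or isothiocyanate.

The reactant `[CH2:7]=[CH:5][C@@H:3]([O:6][C:9]#[N:4])c1ccccc1F` is built around C3, a stereocentre that bears one hydrogen, an aromatic ring, the oxygen O6 and the vinyl group made of C5 and C7. The aromatic ring is a benzene ring with a fluorine on the carbon next to the one joined to C3, and none of its bonds is among those that change. C5 bears one hydrogen and is doubly bonded to C7, a terminal methylene carbon with two hydrogens. O6 joins C3 to C9, and C9 is triply bonded to N4; C9 and N4 carry no further substituent.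

One bond forms and one breaks: N4-C7 is the new bond, and O6-C3 is lost. The other four bonds of the ring change their order. C9-O6 rises to a double bond, C3-C5 rises to a double bond, C5-C7 drops to a single bond, and N4-C9 passes from a triple to a double bond.

In the product `[O:6]=[C:9]=[N:4][CH2:7]/[CH:5]=[CH:3]\c1ccccc1F`, the methylene carbon C7 bears the isocyanate group through N4, with C9 doubly bonded to both N4 and O6. C3 is no longer a stereocentre: it bears the aromatic ring and one hydrogen, and the new alkene is drawn with the aromatic ring and C7 on the same side.

In this class one molecule passes through the saddle point; level, geometries and harmonic frequencies: B3LYP-D3(BJ)/def2-SVP, gas phase; both barriers count from the reactant at its lowest located minimum. Added here is the change in zero-point energy, the energy that a molecule's vibrations keep even at absolute zero. This reaction's barrier: 13.4 kcal/mol in electronic energy, 12.7 kcal/mol with zero-point energy; the correction is -0.7 kcal/mol. In the 168 reactions counted for this class the median correction is -0.9 kcal/mol, four in five from -1.4 kcal/mol to -0.6 kcal/mol. A margin of 0.5 kcal/mol around the electronic barrier less 0.9 kcal/mol took in at least four in five of these reactions: keep it for a further reaction. 13.4 kcal/mol less 0.9 kcal/mol leaves 12.5 kcal/mol; computed: 12.7 kcal/mol; the gap, 0.2 kcal/mol, lies inside the margin.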